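Which bonds have to be made and broken, named by their atom labels, in `C[CH:5](C)[C:1](C)(C)[S@@:7](C)=[O:2]>>C[C:5](C)=[C:1](C)C.C[S:7][OH:2]`?

The step drawn here, read from left to right, is a sulfoxide syn elimination.

H5-O2 is the new bond on the product side, and H5-C5 and C1-S7 are gone. C5-C1 rises to a double bond. The sulfur-oxygen bond is drawn double on the left and single on the right.

Which molecules stand on the two sides? On the left stands one molecule, the sulfoxide `C[CH:5](C)[C:1](C)(C)[S@@:7](C)=[O:2]`, with S7 as its sulfur. On the right stand two: the alkene `C[C:5](C)=[C:1](C)C`, whose double bond joins C5 and C1, and methanesulfenic acid, `C[S:7][OH:2]`, with the former H5 on O2.

What sits at the reacting atoms? S7 bears a methyl group and is drawn as a stereocentre in the sulfoxide; the sulfur of the acid is drawn with no stereocentre. C1 carries two methyl groups beside its bond to S7. C5 carries two methyl groups beside H5, its one hydrogen.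

Both reaction energies are differences between the separate, relaxed molecules of the two sides, product side less reactant side; the level is B3LYP-D3(BJ)/def2-SVP in the gas phase, for geometries and harmonic frequencies too; throughout this class one molecule becomes two.

This step's reaction energy is 10.1 kcal/mol in electronic energy and 6.7 kcal/mol with zero-point energy: a correction of -3.4 kcal/mol.

Every vibration keeps some energy even at absolute zero, its zero-point energy; one molecule ends as two, so some vibrations have turned into free motion, and the product side holds less zero-point energy.

Leaving the class aside and counting all 8,144 computed steps in which one molecule becomes two, none larger than 24 non-hydrogen atoms, the correction has a median of -3.8 kcal/mol, and four in five lie between -5.0 kcal/mol and -2.4 kcal/mol; a step of an unknown class can go by this: take 3.8 kcal/mol off its electronic reaction energy, give or take 1.4 kcal/mol.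

The 93 steps counted for this class have their median correction at -2.9 kcal/mol, and four in five of the corrections lie between -3.2 kcal/mol and -2.5 kcal/mol; the step told here stands under that range.

On a further step of the class the estimate of the reaction energy with zero-point energy is its electronic reaction energy less 2.9 kcal/mol, give or take 0.4 kcal/mol, that range's farthest reach from its median; both margins are on the correction between the two kinds of energy, neither on the level's own error.

This step by the coarser rule: 6.3 kcal/mol, against 6.7 kcal/mol from the calculation, a gap of 0.4 kcal/mol, inside that rule's margin of 1.4 kcal/mol.

The class's rule yields 10.1 kcal/mol less 2.9 kcal/mol, that is 7.2 kcal/mol, and leaves 0.5 kcal/mol to the computed 6.7 kcal/mol: outside the class's margin of 0.4 kcal/mol; the nearer estimate is the coarser one.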